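How high is the barrier of the step that turns `[CH3:8][CH2:4][O:7][CH:9](C)C=O` into `C=[O+]/C(C)=C/[O-]` and `C`, and how much does the number differ between three levels of theory?

C8-H9 forms, C4-C8 breaks, C9-H9 breaks, C4-O7 rises to a double bond and the formyl C=O drops to a single bond. In the reactant, C9 carries H9, a methyl group, the formyl group and O7. O7 is joined to the methylene carbon C4, and C4 to the methyl carbon C8. The methyl group of C8 therefore parts from C4 and takes up H9 from C9, which gives the small product `C`. In the other product, `[CH2:4]=[O+:7]/[C:9](C)=C/[O-]`, C9 is joined by a double bond to the former formyl carbon. O7 bears a formal positive charge and the oxygen of the former formyl group a formal negative charge. All these changes belong to the same step, with one saddle point between the reactant and the products.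

The saddle point and the minima on both sides were optimised at B3LYP-D3(BJ)/def2-SVP. The other two levels, B3LYP/def2-SVP and ωB97M-V/def2-TZVP, are single points on those geometries. What does going from the geometry's own level to each of the others do to the barrier? How high is the barrier at each level, and what is the reaction energy?

Energies are given in electronic energy at B3LYP-D3(BJ)/def2-SVP in the gas phase, unless something else is named, and a barrier is counted from the minimum at the reactant end of the path.

Of the two other levels, the one that shares its basis set with the geometry's own level comes first. In electronic energy in the gas phase, the change from B3LYP-D3(BJ)/def2-SVP to B3LYP/def2-SVP//B3LYP-D3(BJ)/def2-SVP raises the barrier, counted from the minimum at the reactant end of the path, by 1.1 kcal/mol. Then comes the level that differs in functional and in basis set. In electronic energy in the gas phase, the change from B3LYP-D3(BJ)/def2-SVP to ωB97M-V/def2-TZVP//B3LYP-D3(BJ)/def2-SVP raises the barrier, counted from the minimum at the reactant end of the path, by 8.6 kcal/mol.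

Now the barriers themselves, for the saddle point that lies between the reactant and the two products. The barrier in electronic energy above the minimum at the reactant end of the path in the gas phase, always with the saddle point and the minima on both sides as optimised at B3LYP-D3(BJ)/def2-SVP, comes to 82.6 kcal/mol at B3LYP-D3(BJ)/def2-SVP, 83.7 kcal/mol at B3LYP/def2-SVP and 91.2 kcal/mol at ωB97M-V/def2-TZVP.

The remaining question concerns the far end of the path, where the two products stand. The calculation gives a reaction energy in electronic energy between the minima at the two ends of the path at B3LYP-D3(BJ)/def2-SVP in the gas phase that comes to 52.3 kcal/mol. Beside it stands a reaction energy in electronic energy between the minima at the two ends of the path at B3LYP/def2-SVP//B3LYP-D3(BJ)/def2-SVP in the gas phase that comes to 52.0 kcal/mol. The third entry is a reaction energy in electronic energy between the minima at the two ends of the path at ωB97M-V/def2-TZVP//B3LYP-D3(BJ)/def2-SVP in the gas phase that comes to 64.8 kcal/mol.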